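The two partners are `[H]/[N:8]=[CH:1]\C` and `N[CH:7]([OH:9])[CH3:2]`. In the first, C1 bears a methyl group and is doubly bonded to N8, which carries one hydrogen. In the second, C7 carries an amino group, the hydroxyl oxygen O9 and the methyl carbon C2, and H2 is one of the hydrogens on C2. The products are `N[CH:7]=[CH2:2]` and `C[CH:1]([NH2:8])[OH:9]`.

Which bonds must change? C2-H2 breaks and C7-O9 breaks. H2-N8 forms and O9-C1 forms. C7-C2 rises to a double bond, and C1-N8 drops to a single bond. At the transition state the reacting atoms form a ring of six atoms.

What would one expect from the structures alone? The forecaster reasoned that the lone pair of the amino group on C7 could push into C7 as O9 leaves. It thought that C1 would catch the departing oxygen, so that the loosening at C7 should start ahead of the closing at C1. The forecaster argued that H2 sits on a methyl carbon with no acidifying group, so its shift to N8 should come only once C7-O9 has loosened. The path was therefore expected to run in two stages through a single saddle point. The forecaster judged that the exchange should be close to thermoneutral with heavy reorganisation of bonds, and it expected a central transition state. Breaking such a bond to hydrogen in a neutral, uncatalysed process should, the forecaster thought, cost a high barrier.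

Two conventions come next. For all that is said below, energies are given in electronic energy at B3LYP-D3(BJ)/def2-SVP in the gas phase, unless something else is named, and a barrier is counted from the complex of the two partners. For the bonds, bond orders are Wiberg bond orders in the IAO basis.

Where do the atoms stand at the reactant end of the stretch? In the calculation, at 1% of the stretch of the path in which the bonds change the electronic energy at B3LYP-D3(BJ)/def2-SVP in the gas phase is 16.1 kcal/mol above the complex of the two partners, with H2-N8 at 1.99 Å (bond order 0.05), O9-C1 at 2.46 Å (0.04), C2-H2 at 1.09 Å (0.90), C7-O9 at 1.45 Å (0.91).

How high is the top? The path's own summit corresponds to a barrier of 58.6 kcal/mol in electronic energy above the complex of the two partners at B3LYP-D3(BJ)/def2-SVP in the gas phase. On the same geometries the second level yields a barrier of 64.9 kcal/mol in electronic energy above the complex of the two partners at ωB97M-V/def2-TZVP//B3LYP-D3(BJ)/def2-SVP in the gas phase. On the height, the blind forecast of 41.0 kcal/mol for the barrier in electronic energy above the complex of the two partners at B3LYP-D3(BJ)/def2-SVP in the gas phase lies 17.6 kcal/mol under the calculated value.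

Where on the stretch does that summit lie? By the computed bond orders, the transition state lies at 67% of the stretch of the path in which the bonds change. The blind forecast that the transition state would be central holds: judged by how far the bond changes have come, the transition state is central.

What is there to look at beyond the summit? The hydrogen H2 between C2 and N8, and the oxygen O9 between C7 and C1. There at 75% of the stretch of the path in which the bonds change the electronic energy at B3LYP-D3(BJ)/def2-SVP in the gas phase is 49.5 kcal/mol above the complex of the two partners, with H2-N8 at 1.14 Å (bond order 0.67), O9-C1 at 1.84 Å (0.59), C2-H2 at 1.59 Å (0.22), C7-O9 at 2.20 Å (0.14).

How do the two bonds to the hydrogen move relative to each other? The computed path shows that along the path C2-H2 and H2-N8 change together. For the two bonds to oxygen: the blind forecast that C7-O9 would change before O9-C1 along the path has the numbers leaning for it: the bond orders beyond the summit put C7-O9 ahead, though the lead is not wide enough on every measure for a firm call.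

Does the path divide into parts? As to its shape, the forecast that the path would run in two stages does not hold: the path runs in one stage.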